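Let us start with what you can read straight off the drawing. The reactant is `C1CCC([C:1]([CH2:4][O:7][CH:9]=[CH2:6])=[CH2:5])C1`. C1 carries a cyclopentyl ring, a terminal methylene C5 by a double bond, and the methylene C4 by a single bond. C4 is bonded to the ether oxygen O7. On the other side of O7 sits a vinyl group, C9 and then the terminal methylene C6. So you have two double bonds, each ending in a methylene group, joined through a chain with an oxygen in it.

Now look at the product, `C1CCC([C:1](=[CH2:4])[CH2:5][CH2:6][CH:9]=[O:7])C1`. What has to happen? C6-C5 forms. O7-C4 breaks. Around these two events the double bonds move along: C9-O7 rises to a double bond, and you get an aldehyde. C4-C1 rises to a double bond as well. C6-C9 drops to a single bond. C1-C5 drops to a single bond. The cyclopentyl ring stays on C1 and takes no part in the bond changes. Count the reacting atoms and you find C1, C4, O7, C9, C6 and C5. In the calculation they form a ring of six atoms at the transition state, and its shape is a boat.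

That leaves open questions. How high is the barrier? Where along the path does the transition state lie? Do the forming bond and the breaking bond change together, or one after the other?

Two conventions are needed as we walk along the path. For the energies, the level is B3LYP-D3(BJ)/def2-SVP in the gas phase and the energies are given in electronic energy, unless something else is named; a barrier is counted from the minimum at the reactant end of the path. For the bonds, bond orders are Wiberg bond orders in the IAO basis and charges are IAO charges.

Begin near the reactant end and keep your eye on the two ends of the chain and on the ether linkage. Here, at 4% of the stretch of the path in which the bonds change the electronic energy at B3LYP-D3(BJ)/def2-SVP in the gas phase is 17.6 kcal/mol above the minimum at the reactant end of the path, with C6-C5 at 2.73 Å (bond order 0.04), O7-C4 at 1.54 Å (0.84).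

Move on along the path and look at the same two bonds again, at their lengths and their bond orders. The calculation finds that at 51% of that stretch the energy is 30.5 kcal/mol, with C6-C5 at 2.31 Å (bond order 0.42), O7-C4 at 2.10 Å (0.26).

Where is the top? In this stretch, the transition state lies at 41% of the stretch of the path in which the bonds change. How high is it? The path itself has a 31.7 kcal/mol barrier in electronic energy above the minimum at the reactant end of the path at B3LYP-D3(BJ)/def2-SVP in the gas phase. On the same geometries, a second energy evaluation yields a 37.6 kcal/mol barrier in electronic energy above the minimum at the reactant end of the path at ωB97M-V/def2-TZVP//B3LYP-D3(BJ)/def2-SVP in the gas phase.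

And the question of sequence, which you can now put precisely: of the carbon-oxygen bond that goes and the carbon-carbon bond that comes, which one moves when? As computed, along the path O7-C4 changes before C6-C5.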